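Two bonds have to be made in `CC/[CH:2]=[N+:8](/C)[CH2-:5].CO[C:1](C)=[CH2:6]>>CC[C@H:2]1[N:8](C)[CH2:5][CH2:6][C@:1]1(C)OC`: C2-C1 and C5-C6. As drawn, from left to right, this step is a 1,3-dipolar cycloaddition of an azomethine ylide to an alkene. The ylide `CC/[CH:2]=[N+:8](/C)[CH2-:5]` has C2, N8 and C5 as its reacting chain. C2 bears one hydrogen and an ethyl group and is double-bonded to N8, which carries the formal positive charge and a methyl group. C5 is a methylene carbon bonded to N8, and it carries the formal negative charge. The alkene `CO[C:1](C)=[CH2:6]` has C1 and C6 as its doubly bonded carbons: C1 bears a methoxy group and a methyl group, and C6 is a terminal methylene. C2-N8 drops to a single bond, and C1-C6 drops to a single bond. The product `CC[C@H:2]1[N:8](C)[CH2:5][CH2:6][C@:1]1(C)OC` holds a new five-membered ring, closed through C2-C1 and C5-C6, and the formal charges are gone, with N8 now a neutral amine nitrogen. C1 is now a stereocentre bearing the methoxy and methyl groups beside its two ring bonds, and C2 is a stereocentre bearing the ethyl group and one hydrogen. Gas phase, electronic energies, barriers from the separated molecules; the geometries come from B3LYP-D3(BJ)/def2-SVP. Between B3LYP-D3(BJ)/def2-SVP and B3LYP-D3(BJ)/def2-TZVP this step's barrier moves by +4.7 kcal/mol: from 5.6 kcal/mol to 10.3 kcal/mol. The median move among 170 steps of its class computed alike is +3.6 kcal/mol; between +2.7 kcal/mol and +4.7 kcal/mol fall eight of ten moves: this step lies at the upper edge of that span. Add the class's median to a barrier at B3LYP-D3(BJ)/def2-SVP: in eight of ten or more of these steps the sum lay within 1.1 kcal/mol of the barrier at B3LYP-D3(BJ)/def2-TZVP; on a next step of the class allow for as much. With no median added, this step's two barriers, 5.6 kcal/mol and 10.3 kcal/mol, are 4.7 kcal/mol apart; once the median is added the distance is 1.1 kcal/mol (the sum: 9.2 kcal/mol): within the allowance. The 170 steps counted do not include this step.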